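`C[C:7](C)=[CH:5][NH:2][C:3](C)(C)[CH3:9]`

Let us start with the bonds. C3-C9 breaks and C9-C7 forms: a methyl group, C9, leaves the tert-butyl carbon C3 and ends up on C7, the alkene carbon that already carries two methyl groups. We write the whole step as `C[C:7](C)=[CH:5][NH:2][C:3](C)(C)[CH3:9]>>C[C:7](C)(/[CH:5]=[NH+:2]\[C-:3](C)C)[CH3:9]`.

Now we read the two ends. In the reactant `C[C:7](C)=[CH:5][NH:2][C:3](C)(C)[CH3:9]`, N2 bears one hydrogen and links C5 to C3, and C7 is drawn with a double bond to C5. In the product `C[C:7](C)(/[CH:5]=[NH+:2]\[C-:3](C)C)[CH3:9]`, C7 has four carbon neighbours. C7-C5 drops to a single bond, and the double bond now drawn runs from C5 to N2. N2 carries a formal positive charge and C3 a formal negative charge, so a neutral molecule has turned into one with two formal charges separated by one bond.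

The methyl carbon passes across the chain C3, N2, C5, C7. The saddle point and the minima on both sides of it are optimised at B3LYP-D3(BJ)/def2-SVP, and every other level we look at is a single point on those same structures.

What do we want to know? How high is the barrier for this methyl shift at the level of the geometries? What do the other two levels make of it? What does the charge-separated product cost against the reactant?

Before any energy goes on the board we fix the convention: energies are given in electronic energy at B3LYP-D3(BJ)/def2-SVP in the gas phase, unless something else is named, and a barrier is counted from the minimum at the reactant end of the path.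

For the climb, with the saddle point and the minima on both sides kept as optimised at B3LYP-D3(BJ)/def2-SVP, the barrier in electronic energy above the minimum at the reactant end of the path in the gas phase comes to 83.2 kcal/mol at B3LYP-D3(BJ)/def2-SVP, 90.5 kcal/mol at M06-2X/def2-TZVP and 91.4 kcal/mol at ωB97M-V/def2-TZVP.

Next we look at the two ends of the path. At the geometry's own level we get a reaction energy of 34.0 kcal/mol in electronic energy between the minima at the two ends of the path at B3LYP-D3(BJ)/def2-SVP in the gas phase. The next level on our list returns a reaction energy of 39.4 kcal/mol in electronic energy between the minima at the two ends of the path at M06-2X/def2-TZVP//B3LYP-D3(BJ)/def2-SVP in the gas phase. The third one yields a reaction energy of 41.1 kcal/mol in electronic energy between the minima at the two ends of the path at ωB97M-V/def2-TZVP//B3LYP-D3(BJ)/def2-SVP in the gas phase.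

Now the shifts against the geometry's own level, in the same order. For the barrier, in electronic energy in the gas phase, the change from B3LYP-D3(BJ)/def2-SVP to M06-2X/def2-TZVP//B3LYP-D3(BJ)/def2-SVP raises the barrier, counted from the minimum at the reactant end of the path, by 7.3 kcal/mol. Then, in electronic energy in the gas phase, the change from B3LYP-D3(BJ)/def2-SVP to ωB97M-V/def2-TZVP//B3LYP-D3(BJ)/def2-SVP raises the barrier, counted from the minimum at the reactant end of the path, by 8.2 kcal/mol.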